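Student: What has to happen to the bonds in `CCC[CH2:3][CH2:5][N+:6](C)(C)[O-:4]>>CCC[CH:3]=[CH2:5].C[N:6](C)[OH:4]`?

Tutor: H3-O4 has to be made, and H3-C3 and C5-N6 have to be broken. The step drawn here, read from left to right, is a Cope elimination. The left side is one molecule, an amine oxide: N6 bears a formal positive charge and two methyl groups, O4 on N6 bears a formal negative charge, and C5 links N6 to C3. C5 is a methylene carbon. C3 carries H3, one further hydrogen and a propyl chain. The right side holds two neutral molecules. One is pentene, `[CH2:5]=[CH:3]CCC`, in which C3-C5 rises to a double bond, with C5 as the methylene end of the chain and C3 bearing the propyl chain and one hydrogen. The other is dimethylhydroxylamine, `C[N:6](C)[OH:4]`, in which H3 has passed from C3 to O4, and N6 carries two methyl groups and O4.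

The geometries come from B3LYP-D3(BJ)/def2-SVP and stay the same at both levels; by reaction energy is meant the difference between the separate, relaxed molecules of the two sides; the comparison is of electronic energies in the gas phase. This step's reaction energy is 7.1 kcal/mol at M06-2X/def2-TZVP and 6.2 kcal/mol at ωB97M-V/def2-TZVP; the shift is -0.9 kcal/mol. For this class (61 counted steps), the shift has a median of -0.4 kcal/mol, eight of ten from -0.8 kcal/mol to 0.0 kcal/mol; this step is among those counted and lies under that span. For a further step of this class, the estimate of the reaction energy at ωB97M-V/def2-TZVP is the value at M06-2X/def2-TZVP less 0.4 kcal/mol; the margin is 0.4 kcal/mol (how far the span above reaches from its median); the margin tells how well the one level can stand in for the other in this class, not how accurate either is. Applied to this step, the rule turns 7.1 kcal/mol into 6.7 kcal/mol (less 0.4 kcal/mol); at ωB97M-V/def2-TZVP the calculation gives 6.2 kcal/mol; 0.5 kcal/mol apart, outside the margin.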